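Notes on this step, for later. Start at the reactant end, with every bond as drawn: `CCO[c:1]1nc[cH:7][n:4][n:3]1.CC(C)(F)[C:2]#[CH:9]>>CCO[c:1]1nc[cH:7][c:2](C(C)(C)F)[cH:9]1.[N:4]#[N:3]`. As drawn, from left to right, this step is a Diels-Alder reaction of a triazine or pyridazine with an alkyne in which dinitrogen leaves in the same kinetic step. From the saddle point the path followed at this level leads down to the aromatic ring and dinitrogen and passes the bicyclic adduct's geometry without stopping at a minimum.

The left-hand partner is a six-membered ring with three nitrogens. In it, C1 carries the ethoxy group, N3 is bonded to C1 and to N4, and N4 is bonded to C7. The third ring nitrogen stands between C1 and the unlabelled ring carbon, and that carbon is bonded to C7. The right-hand partner is a terminal alkyne: C9 carries the hydrogen, and C2 carries a carbon with two methyl groups and a fluorine. C1-C9 forms, C7-C2 forms, C1-N3 breaks and N4-C7 breaks. N3 and N4 leave as dinitrogen. The ring on the product side is six-membered with a single nitrogen. C1 keeps the ethoxy group, C2 keeps its fluorinated group, and those two carbons end up joined through C9.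

For the numbers from here on, the level is B3LYP-D3(BJ)/def2-SVP in the gas phase, the energies are given in electronic energy and a barrier is counted from the complex of the two partners, unless something else is named. For the bonds, the bond orders are of Wiberg's kind, in the IAO basis and the charges are IAO charges.

The atoms to watch are C1 and C7, the two ring carbons that each take a new bond and lose a bond to a ring nitrogen. Once 1% of the stretch of the path in which the bonds change lies behind, the electronic energy at B3LYP-D3(BJ)/def2-SVP in the gas phase has come to 18.3 kcal/mol above the complex of the two partners; C1-C9 measures 2.45 Å (bond order 0.09), C7-C2 measures 2.42 Å (0.10), C1-N3 measures 1.36 Å (1.30), N4-C7 measures 1.35 Å (1.40).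

Where does the transition state lie? The transition state comes at 17% of the stretch of the path in which the bonds change. And how far have the bond changes come there? Judged by how far the bond changes have come at the transition state, 21% on average (under 40% early, over 60% late), the transition state is early; the per cent of the stretch says where it lies on the way, which is another measure. How high is the saddle point? The calculation gives a barrier of 27.1 kcal/mol in electronic energy above the complex of the two partners at B3LYP-D3(BJ)/def2-SVP in the gas phase. Beside it stands a barrier of 28.1 kcal/mol in electronic energy above the complex of the two partners at ωB97M-V/def2-TZVP//B3LYP-D3(BJ)/def2-SVP in the gas phase. How do the two new bonds, C1-C9 and C7-C2, compare at the transition state? At the transition state, C7-C2 and C1-C9 are about equally far along. And the two that break, C1-N3 and N4-C7? At the transition state, N4-C7 and C1-N3 are about equally far along.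

The path runs in two stages through a single transition state, with no minimum between them. Do the bonds change together or one after the other? Along the path C1-C9 changes before C1-N3, and along the path C7-C2 changes before N4-C7. Along the path C1-N3 and N4-C7 change together. By what point of the stretch has each bond made half of its change? C1-C9 has made half of its change by 29% of the stretch of the path in which the bonds change, and C7-C2 has made half of its change by 27% of that stretch. For the two that break, C1-N3 has made half of its change by 69% of that stretch, and N4-C7 has made half of its change by 69% of that stretch.

Now C1 and C7 again, with the same four bonds. Once 76% of the stretch of the path in which the bonds change lies behind, the electronic energy at B3LYP-D3(BJ)/def2-SVP in the gas phase has come to 21.2 kcal/mol below the complex of the two partners; C1-C9 measures 1.47 Å (bond order 1.09), C7-C2 measures 1.47 Å (1.11), C1-N3 measures 1.82 Å (0.51), N4-C7 measures 1.78 Å (0.56). At 76% of that stretch the path is not yet at its end: the energy there lies 75.7 kcal/mol above the minimum at the product end of the path. The step has a reaction energy that comes to -96.9 kcal/mol in electronic energy between the minima at the two ends of the path at B3LYP-D3(BJ)/def2-SVP in the gas phase.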